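`CC(C)/[CH:6]=[S+:7]/[O-:4].CC(=O)OCC[C:1]#[CH:3]>>CC(=O)OCC[C:1]1=[CH:3][C@H:6](C(C)C)[S:7][O:4]1`

`CC(C)/[CH:6]=[S+:7]/[O-:4].c1cc(C[C:1]#[CH:3])co1>>CC(C)[C@@H:6]1[S:7][O:4][C:1](Cc2ccoc2)=[CH:3]1`

Each of the two reactions drawn here, read from left to right, is a 1,3-dipolar cycloaddition of a sulfine (a thiocarbonyl oxide) to an alkyne.

The single change between the two structures lies on the alkyne: the acetoxymethyl member carries an acetoxymethyl group where the 3-furyl member carries a 3-furyl group. The sulfine is the same molecule in both reactions. Its C6 bears one hydrogen and an isopropyl group and is doubly bonded to S7, which carries the formal positive charge, while O4, attached to S7, carries the formal negative charge. Each alkyne is terminal, with a triple bond between C1 and C3. C3 bears a hydrogen and C1 bears a methylene carbon. The changed group stands on that methylene carbon, one carbon away from the reacting atom C1, and is itself no part of the reacting atoms. In both reactions C6-C3 forms and O4-C1 forms, and no bond is drawn as breaking. C6-S7 drops to a single bond, and the triple bond C3-C1 becomes a double bond. Each product is an uncharged five-membered ring running through C1, C3, C6, S7 and O4, with the isopropyl group on C6 and the methylene carbon with its group on C1.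

Two barriers that lie 1.0 kcal/mol or less apart count as too close to call; the barriers are told at B3LYP-D3(BJ)/def2-SVP, in the gas phase, all of them; both members' barriers are counted from the separated molecules; one set of geometries, from B3LYP-D3(BJ)/def2-SVP, serves both kinds of energy, and the harmonic frequencies come from there too; the zero-point-corrected energy is the electronic energy plus the zero-point energy of the harmonic vibrations.

The barriers in electronic energy are 7.0 kcal/mol for the acetoxymethyl member and 9.4 kcal/mol for the 3-furyl member; the gap is 2.4 kcal/mol, and the lower barrier is the acetoxymethyl member's.

The acetoxymethyl member comes to a barrier of 8.1 kcal/mol in the zero-point-corrected energy, the 3-furyl member to one of 10.3 kcal/mol: the acetoxymethyl member has the lower one, by 2.2 kcal/mol.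

Going from electronic energy to the zero-point-corrected energy, the barrier of the acetoxymethyl member moves by +1.1 kcal/mol, that of the 3-furyl member by +0.9 kcal/mol; the gap, the 3-furyl member's barrier less the acetoxymethyl member's, goes from +2.4 kcal/mol to +2.2 kcal/mol: a move of 0.2 kcal/mol.

Among 562 counted pairs that 457 reactions of the class form, a barrier's move has a median size of 1.0 kcal/mol, a gap's move one of 0.1 kcal/mol, and eight of ten gaps move by no more than 0.3 kcal/mol; counted over the 276 pairs whose gap is called in electronic energy: the same order in the zero-point-corrected energy in 256, the other order in none, too close to call in 20; this pair is one of those counted.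

As for a further pair of this class, the estimate of the gap in the zero-point-corrected energy is the gap in electronic energy, to within 0.3 kcal/mol in eight cases of ten; against a gap's 0.1 kcal/mol, a barrier's own median move is 1.0 kcal/mol: twice as much or more; what is counted is how the change of the kind of energy carries through a pair, not the error of the harmonic treatment.

Here the gap moves by 0.2 kcal/mol and so lies within the 0.3 kcal/mol that eight of ten keep; the pair's order holds: the acetoxymethyl member has the lower barrier in electronic energy and in the zero-point-corrected energy.

How often such an estimate holds was counted on some computed cases of the class; for further cases it may hold less often.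

A basis as small as def2-SVP describes oxidised sulfur poorly. On the same geometries the more reliable ωB97M-V/def2-TZVP gives electronic barriers of 19.9 kcal/mol for the acetoxymethyl member and 19.8 kcal/mol for the 3-furyl member. By those values the two barriers are too close to rank. With zero-point energy, by the same corrections as above, they become 21.0 kcal/mol for the acetoxymethyl member and 20.7 kcal/mol for the 3-furyl member, so there the two barriers are too close to rank.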